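Student: People quote "the barrier" of this step as several different numbers, so which one is it?

Tutor: All of them describe one saddle point, and they differ in what is counted. Let us begin with the drawing and take the numbers as we come to need them. The reaction as drawn is `O=C(C(F)(F)F)[C:9]#[N+:5][S-:8].CN(C)[C:7]#[N:1]>>CN(C)[c:7]1[s:8][n:5][c:9](C(=O)C(F)(F)F)[n:1]1`. On the left, C9 carries a carbonyl group, and that carbonyl carbon carries a trifluoromethyl group. C9 is triple-bonded to N5, which bears a formal positive charge, and N5 is bonded to S8, which bears a formal negative charge. In the partner, C7 carries a dimethylamino group and is triple-bonded to N1. Now look at the right side. The product is a five-membered ring of one sulfur, two nitrogens and two carbons. Two new bonds build it: C9-N1 forms and S8-C7 forms. So the carbon next to the carbonyl group ends up bonded to the nitrogen of the partner, and the sulfur ends up on the carbon with the dimethylamino group.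

The step drawn here, read from left to right, is a 1,3-dipolar cycloaddition of a nitrile sulfide to a nitrile.

Two things are open. How high is the saddle point between these two ends, and what happens to that height when we change the kind of energy we count it in? And how much energy lies between the ends themselves?

We need a convention before any energy. Energies are given in electronic energy at ωB97M-V/def2-TZVP//B3LYP-D3(BJ)/def2-SVP in the gas phase, unless something else is named, and a barrier is counted from the separated molecules. On that convention the saddle point has a barrier in electronic energy above the separated molecules at ωB97M-V/def2-TZVP//B3LYP-D3(BJ)/def2-SVP in the gas phase that comes to 2.8 kcal/mol. That number is our starting point, and we now go one kind of energy at a time.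

Zero-point energy comes in next, and with it the saddle point has a barrier in electronic energy with zero-point energy above the separated molecules at ωB97M-V/def2-TZVP//B3LYP-D3(BJ)/def2-SVP in the gas phase that comes to 3.8 kcal/mol. Enthalpy is the following stop, with a barrier in enthalpy above the separated molecules at ωB97M-V/def2-TZVP//B3LYP-D3(BJ)/def2-SVP in the gas phase that comes to 3.3 kcal/mol. Going from electronic energy to enthalpy at B3LYP-D3(BJ)/def2-SVP in the gas phase moves the barrier, counted from the separated molecules, by 0.5 kcal/mol, which counts as about the same.

Then comes the kind of energy people often mean when they say "the barrier". The free energy of activation is the free energy of the saddle point minus that of the separated molecules, the quantity that sits in the exponent of a rate constant. With every vibration treated harmonically, the calculation arrives at a barrier in free energy (harmonic, 1 atm) above the separated molecules at ωB97M-V/def2-TZVP//B3LYP-D3(BJ)/def2-SVP in the gas phase that comes to 17.6 kcal/mol. Put as a shift, going from electronic energy to free energy (harmonic, 1 atm) at B3LYP-D3(BJ)/def2-SVP in the gas phase raises the barrier, counted from the separated molecules, by 14.8 kcal/mol.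

The low modes are the next thing to handle. Treating them after Grimme gives a barrier in free energy (low modes after Grimme, 1 atm) above the separated molecules at ωB97M-V/def2-TZVP//B3LYP-D3(BJ)/def2-SVP in the gas phase that comes to 17.9 kcal/mol.

Last comes the standard state. The harmonic treatment at the other standard state gives a barrier in free energy (harmonic, 1 M) above the separated molecules at ωB97M-V/def2-TZVP//B3LYP-D3(BJ)/def2-SVP in the gas phase that comes to 15.7 kcal/mol. With the low modes after Grimme at that same standard state, the saddle point has a barrier in free energy (low modes after Grimme, 1 M) above the separated molecules at ωB97M-V/def2-TZVP//B3LYP-D3(BJ)/def2-SVP in the gas phase that comes to 16.0 kcal/mol.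

Where does the step lead?

The step has a reaction energy of -61.6 kcal/mol in electronic energy between the minima at the two ends of the path at ωB97M-V/def2-TZVP//B3LYP-D3(BJ)/def2-SVP in the gas phase. The step also has a reaction energy of -51.7 kcal/mol in electronic energy between the minima at the two ends of the path at B3LYP-D3(BJ)/def2-SVP in the gas phase.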